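At the reactant end of the path I have two partners on the page and no new bond between them. The full step, with the reacting atoms labelled, runs `C=C/[CH:3]=[N+:5](\C)[CH2-:2].C/[CH:4]=[CH:7]/CO>>C=C[C@H:3]1[N:5](C)[CH2:2][C@@H:4](C)[C@@H:7]1CO`. As drawn, from left to right, this step is a 1,3-dipolar cycloaddition of an azomethine ylide to an alkene.

One partner is `C=C/[CH:3]=[N+:5](\C)[CH2-:2]`. Reading along it, a vinyl group is attached to C3, C3 is double-bonded to N5, and N5 carries a methyl group, the formal positive charge and the methylene end C2, which holds the formal negative charge. The other partner, `C/[CH:4]=[CH:7]/CO`, is an alkene: C4 and C7 share the double bond, C4 carries a methyl group and C7 a hydroxymethyl group.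

Now match those atoms to the drawn product, `C=C[C@H:3]1[N:5](C)[CH2:2][C@@H:4](C)[C@@H:7]1CO`. C3 is joined to C7 and C2 is joined to C4, so two bonds form, C3-C7 and C2-C4, and a ring of five atoms closes: C3, N5, C2, C4 and C7. In the same step C3-N5 drops to a single bond, and so does C7-C4. Each substituent stays on the atom that carried it. The methyl group on C4 is the reference for the shape of the transition state, and on this path that shape is endo.

The drawing gives me the two ends, and the way between them is a matter for the calculation. By bond order is meant the Wiberg bond order in the IAO basis, by charge the IAO charge. Along the path the bonds change in one stage.

Where along the way does the transition state lie? The transition state is reached at 37% of the stretch of the path in which the bonds change. Judged by how far the bond changes have come at the transition state, 26% on average (under 40% early, over 60% late), the transition state is early; the per cent of the stretch says where it lies on the way, which is another measure.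

Unless something else is named, an energy here is an electronic energy at B3LYP-D3(BJ)/def2-SVP in the gas phase and a barrier is counted from the complex of the two partners. How high does the energy climb at the transition state? The calculation finds a barrier that comes to 5.1 kcal/mol in electronic energy above the complex of the two partners at B3LYP-D3(BJ)/def2-SVP in the gas phase. Beside it stands a barrier that comes to 6.5 kcal/mol in electronic energy above the complex of the two partners at ωB97M-V/def2-TZVP//B3LYP-D3(BJ)/def2-SVP in the gas phase.

What do C3-C7 and C2-C4 look like just beyond the top? 48% into the stretch of the path in which the bonds change, the electronic energy at B3LYP-D3(BJ)/def2-SVP in the gas phase stands at 3.7 kcal/mol above the complex of the two partners; C3-C7 is 2.40 Å long (bond order 0.33), C2-C4 is 2.17 Å long (0.46).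

And what lengths and bond orders do C3-C7 and C2-C4 show at the far side of the stretch? 97% into that stretch the energy stands at -35.2 kcal/mol; C3-C7 is 1.80 Å long (bond order 0.84), C2-C4 is 1.59 Å long (0.95).

From the point at 97% of that stretch the energy has 11.5 kcal/mol yet to fall to the minimum at the product end of the path. The whole step carries a reaction energy that comes to -46.7 kcal/mol in electronic energy between the minima at the two ends of the path at B3LYP-D3(BJ)/def2-SVP in the gas phase. For steps of this kind the more reliable ωB97M-V/def2-TZVP puts the reaction energy about 9 kcal/mol lower than B3LYP-D3(BJ)/def2-SVP does, which would make it about -56 kcal/mol for this step.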